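Notes to self: the bonds to sort out, by atom label, are the ones in this reaction: `c1ccc([C:9]([CH:6]=[C:5]=[O:8])=[O:1])cc1.CS[C:4]#[CH:3]>>CS[c:4]1[c:5](=[O:8])[cH:6][c:9](-c2ccccc2)[o:1][cH:3]1`. The step drawn here, read from left to right, is a [4+2] cycloaddition of an alpha-oxoketene with an alkyne to a 4H-pyran-4-one.

Two bonds have to be made, O1-C3 and C5-C4. Nothing breaks outright as drawn; the rest of the work is a matter of bond order. O1-C9 drops to a single bond, C9-C6 rises to a double bond, C6-C5 drops to a single bond, and the triple bond C3-C4 ends up as a double bond.

Now the partners. `[O:8]=[C:5]=[CH:6][C:9](=[O:1])c1ccccc1` is the ketene: C5 is its central carbon, double-bonded to both O8 and C6. C6 carries one hydrogen and is joined to C9, a ketone carbon that holds O1 and an unsubstituted phenyl ring. The other partner, `[CH:3]#[C:4]SC`, is a terminal alkyne: C3 carries one hydrogen, and C4 carries a methylthio group through its sulfur.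

The pairing as drawn puts the ketone oxygen O1 on the hydrogen-bearing alkyne carbon C3, and the central ketene carbon C5 on the sulfur-bearing alkyne carbon C4.

New in the product, `CS[c:4]1[cH:3][o:1][c:9](-c2ccccc2)[cH:6][c:5]1=[O:8]`, is a six-membered ring with O1 as its ring oxygen, closed by O1-C3 and C5-C4. C5 is now a ring carbonyl carbon that still holds O8, C4 bears the methylthio group, C3 keeps its hydrogen, and C9 keeps the phenyl ring.

Gas phase, electronic energies, barriers from the separated molecules; the geometries come from B3LYP-D3(BJ)/def2-SVP. The barrier of this step: 14.6 kcal/mol at B3LYP-D3(BJ)/def2-SVP; 18.8 kcal/mol at B3LYP-D3(BJ)/def2-TZVP; the move, +4.2 kcal/mol. Among the 127 steps of its class computed alike the median move is +3.4 kcal/mol; between +2.9 kcal/mol and +4.1 kcal/mol lie eight of ten: this step lies over the upper end of that span. A next step of this class computed alike: its barrier at B3LYP-D3(BJ)/def2-SVP plus the class's median, give or take 0.7 kcal/mol, is what to expect at B3LYP-D3(BJ)/def2-TZVP: it held in eight of ten or more of these steps. This step's own sum, 18.0 kcal/mol, misses its barrier at B3LYP-D3(BJ)/def2-TZVP by 0.8 kcal/mol: more than the allowance; with nothing added the two barriers lie 4.2 kcal/mol apart; this step is one of the 127 steps counted.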